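Groups at the reacting atoms, read off `Cc1ccc([C:5]2=[CH:4][CH:7]=[CH:6][C@@:1]2(C)[CH:8]=O)cc1>>Cc1ccc([C:5]2=[C:1](C)[C@H:6]([CH:8]=O)[CH:7]=[CH:4]2)cc1`: C1 carries a methyl group and a formyl group whose carbon is C8, and its ring neighbour C5 carries a para-tolyl group. As drawn, from left to right, this step is a [1,5]-sigmatropic shift of an acyl group around a cyclopentadiene ring.

The reactant has a ring of five carbons, C1, C5, C4, C7 and C6 going round. C1 is the one saturated ring carbon: its four carbon neighbours are C5, C6, the methyl carbon and C8, and it is drawn as a stereocentre. C4, C7 and C6 each carry one hydrogen and no other substituent. The two ring double bonds are C4-C5 and C6-C7, and C4-C7 is drawn single between them. The para-tolyl group has its own methyl group at the para position, and no bond of that aryl ring changes. The aldehyde stays whole: C8 keeps its oxygen and its hydrogen on both sides of the arrow.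

Now the changes. C8-C1 breaks and C8-C6 forms, and C6 is the other ring neighbour of C1. In the same step C1-C5 rises to a double bond and C7-C4 rises to a double bond. C6-C7 drops to a single bond and C4-C5 drops to a single bond. What is new in the product: C6 is now the saturated ring carbon and the stereocentre, bearing the formyl group and its own hydrogen, while C1 bears the methyl group alone and C5 still bears the para-tolyl group.

On geometries from B3LYP-D3(BJ)/def2-SVP throughout: electronic energies in the gas phase, with barriers from the reactant at its lowest located minimum. From B3LYP-D3(BJ)/def2-SVP to B3LYP-D3(BJ)/def2-TZVP this step's barrier goes from 15.3 kcal/mol to 15.0 kcal/mol: by -0.3 kcal/mol. That move has a median of +0.3 kcal/mol in its class (136 steps computed alike) and runs from -0.4 kcal/mol to +0.8 kcal/mol in eight of ten: this step lies inside that span. A small median move, +0.3 kcal/mol: what counts on a next step of this class computed alike is the allowance, 0.7 kcal/mol around the barrier at B3LYP-D3(BJ)/def2-SVP with the median added: it held in eight of ten or more of these steps. For this step the sum is 15.6 kcal/mol and the barrier at B3LYP-D3(BJ)/def2-TZVP 15.0 kcal/mol: 0.6 kcal/mol apart, within the allowance; taken as it is, the barrier at B3LYP-D3(BJ)/def2-SVP misses that at B3LYP-D3(BJ)/def2-TZVP by 0.3 kcal/mol; this step is itself among the 136 steps counted.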